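I start with the groups on the reacting atoms, in this drawing: `c1cc(-[c:9]2nc[cH:1][n:2][n:5]2)co1.Fc1cccc([C:4]#[CH:7])c1>>Fc1cccc(-[c:4]2[cH:1]cn[c:9](-c3ccoc3)[cH:7]2)c1.[N:5]#[N:2]`. Partner A is `[cH:1]1cn[c:9](-c2ccoc2)[n:5][n:2]1`, which bears C1, N2, N5 and C9, and partner B is `[CH:7]#[C:4]c1cccc(F)c1`, which bears C4 and C7. C9 carries the furan ring and sits between N5 and the other nitrogen of its ring. C1 carries a hydrogen and sits next to N2. N2 and N5 are bonded to each other. C4 carries the benzene ring, with its fluorine meta to the alkyne. C7 is the alkyne end and carries a hydrogen. C4 and C7 share the triple bond.

Now I count bonds. Two bonds must form: C1-C4 and C9-C7. Two bonds must break: C1-N2 and N5-C9. N2 and N5 end up as dinitrogen. A new six-membered ring remains, with one nitrogen, and in it C7 stands between C9 and C4. The step drawn here, read from left to right, is a Diels-Alder reaction of a triazine or pyridazine with an alkyne in which dinitrogen leaves in the same kinetic step. From the saddle point the path followed at this level leads down to the aromatic ring and dinitrogen and passes the bicyclic adduct's geometry without stopping at a minimum.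

I write down what I need to know. How long are the four bonds at the saddle point? How far has each one come? Do the two new bonds change in step? Which partner gives electrons? How high is the climb, and where does the step end? The charges are IAO charges and the bond orders are of Wiberg's kind, in the IAO basis, at B3LYP-D3(BJ)/def2-SVP.

I go to the saddle point. The optimised structure has 2.16 Å for C1-C4 and 2.10 Å for C9-C7 and 1.38 Å for C1-N2 and 1.40 Å for N5-C9 at the transition state. I set these beside the two ends of the path. The bonds that break start from C1-N2 at 1.33 Å at the reactant end of the path and N5-C9 at 1.35 Å. The bonds that form end at C1-C4 at 1.40 Å at the product end of the path and C9-C7 at 1.41 Å.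

How far has each come? C1-C4 has made 25% of its change in bond order at the transition state, and C9-C7 has made 28% of its change in bond order. For the bonds that break, C1-N2 has made 15% of its change in bond order, and N5-C9 has made 16% of its change in bond order. On average the four forming and breaking bonds stand at 21% of their change in bond order. I place the whole structure on the path now. This is an early transition state. I also note a synchronicity of 0.82 at the transition state.

What is the order along the path? Along the path C9-C7 and C1-C4 change together. Along the path C1-N2 lags behind C1-C4, and along the path N5-C9 lags behind C9-C7. The shape of the path comes next. The path runs in two stages through a single transition state, with no minimum between them.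

Now the electrons. Which orbital pairing offers the narrower gap? The gap from the HOMO of partner A to the LUMO of partner B at B3LYP-D3(BJ)/def2-SVP, 5.1 eV, is larger than the gap from the HOMO of partner B to the LUMO of partner A at B3LYP-D3(BJ)/def2-SVP, 4.7 eV. Which way does charge move at the saddle point? Partner B has given up 0.05 e of charge at the transition state, and partner A has taken up 0.05 e of charge at the transition state.

Last comes the climb. Unless the sentence names something else, read every energy as electronic energy at ωB97M-V/def2-TZVP on geometries from B3LYP-D3(BJ)/def2-SVP in the gas phase and every barrier as measured from the complex of the two partners. For this step the calculation gives a barrier of 29.4 kcal/mol at ωB97M-V/def2-TZVP//B3LYP-D3(BJ)/def2-SVP in the gas phase, in electronic energy, above the complex of the two partners. The computed end of the step comes with a -96.7 kcal/mol reaction energy at ωB97M-V/def2-TZVP//B3LYP-D3(BJ)/def2-SVP in the gas phase, in electronic energy, between the minima at the two ends of the path.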